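Student: Which bonds have to be made and broken in `C[Si](C)(C)C[C-:9]([CH:5]=[CH2:6])[N+:7]#[C:8]C>>C[Si](C)(C)C[C:9]1=[CH:5][CH2:6][C:8](C)=[N:7]1`, and what do I allow for on its barrier?

Tutor: C8-C6 forms, C9-C5 rises to a double bond, and C5-C6 drops to a single bond. The step drawn here, read from left to right, is a 1,5-electrocyclisation of a C-vinyl nitrile ylide.

Take the reactant piece by piece. It is an open-chain molecule with a formal negative charge on C9 and a formal positive charge on N7, and these two atoms are directly bonded. N7 is also one end of a triple bond whose other end is C8, and C8 carries a methyl group. C9 carries two further groups. One is the vinyl unit, attached through C5: C5 bears one hydrogen, and C6 is a methylene end with two hydrogens. The other is a trimethylsilylmethyl group, whose methylene carbon is bonded to a silicon atom with three methyl groups on it.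

Now read along the reacting atoms: the chain runs C6, C5, C9, N7, C8, and its two ends are the atoms that have to meet. As for what has to be broken, the drawing shows no bond lost outright and nothing leaving. Every atom of the reactant stays in the product, and the step is an isomerisation.

The new C8-C6 bond closes a five-membered ring of C6, C5, C9, N7 and C8. In that ring, C8 bears the methyl group and a double bond to the nitrogen, C6 remains a methylene, and C9 bears the trimethylsilylmethyl group. The product, `CC1=NC(C[Si](C)(C)C)=CC1`, is neutral as drawn.

On geometries from B3LYP-D3(BJ)/def2-SVP throughout: electronic energies in the gas phase, with barriers from the reactant at its lowest located minimum. At B3LYP/def2-SVP this step's barrier is 13.0 kcal/mol, at B3LYP-D3(BJ)/def2-SVP 12.9 kcal/mol: a move by -0.1 kcal/mol. In its class, 65 steps computed alike, the same change comes to -0.8 kcal/mol in the median and to between -1.4 kcal/mol and -0.2 kcal/mol in eight of ten: this step lies over the upper end of that span. What to allow for on a next step of this class computed alike: 0.6 kcal/mol around the barrier at B3LYP/def2-SVP with the class's median added, as in eight of ten or more of these steps. This step's own sum, 12.2 kcal/mol, misses its barrier at B3LYP-D3(BJ)/def2-SVP by 0.7 kcal/mol: more than the allowance; with nothing added the two barriers lie 0.1 kcal/mol apart; this step is one of the 65 steps counted.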